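`O=[S:9]1(=O)[CH2:6][CH:3]=[CH:4][C:2](c2ccc(Cl)cc2)=[CH:10][CH2:5]1`

Start with what sits on the reacting atoms. The reactant is a seven-membered ring that holds a sulfonyl group. S9 carries two oxygens and stands between two methylene carbons, C5 and C6. C5 is joined to C10, and C10 is doubly bonded to C2, which carries the chlorophenyl group. C6 is joined to C3, and C3 is doubly bonded to C4, a carbon with only a hydrogen on it and a single bond to C2. The step as drawn is `O=[S:9]1(=O)[CH2:6][CH:3]=[CH:4][C:2](c2ccc(Cl)cc2)=[CH:10][CH2:5]1>>O=[S:9]=O.Clc1ccc(/[C:2](=[CH:4]/[CH:3]=[CH2:6])[CH:10]=[CH2:5])cc1`. The step drawn here, read from left to right, is a cheletropic loss of sulfur dioxide from a 2,7-dihydrothiepine 1,1-dioxide to a hexa-1,3,5-triene whose middle double bond is cis along the chain. Both bonds to S9 break, C6-S9 and C5-S9. In the drawn product C6-C3 rises to a double bond, C4-C2 rises to a double bond and C10-C5 rises to a double bond. C3-C4 drops to a single bond, and C2-C10 drops to a single bond.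

From the structures one would expect both sulfur-carbon bonds to break in a single concerted event. The forecaster argued that two fairly strong carbon-sulfur bonds would have to stretch before the conjugation of the triene paid back, and that this should fix the height of the barrier. It expected some relief from the seven-membered ring, which should shed poor overlap on opening. The two sides of the ring were not expected to behave alike. The forecaster reasoned that a stretching C5-S9 would spread its developing electron deficiency over C10 and onto C2. The aryl ring on C2 should stabilise it further. That end should loosen first, and C5-S9 should run ahead of C6-S9 through a single transition state. The forecaster judged the reaction to be electronically uphill, so it expected a transition state roughly midway.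

Now to the calculation. Barriers are counted from the minimum at the reactant end of the path; unless something else is named they are given in electronic energy, in the gas phase, at B3LYP-D3(BJ)/def2-SVP. Bond orders are Wiberg bond orders in the IAO basis. At S9 the two bonds to watch are C6-S9 and C5-S9: at 24% of the stretch of the path in which the bonds change the electronic energy at B3LYP-D3(BJ)/def2-SVP in the gas phase is 16.3 kcal/mol above the minimum at the reactant end of the path, with C6-S9 at 1.97 Å (bond order 0.61), C5-S9 at 2.26 Å (0.43).

Where does the transition state lie? The transition state comes at 43% of the stretch of the path in which the bonds change. The blind forecast that the transition state would be central does not hold: judged by how far the bond changes have come at the transition state, 64% on average (under 40% early, over 60% late), the transition state is late; the per cent of the stretch says where it lies on the way, which is another measure.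

How high is the barrier? The calculation gives a barrier in electronic energy above the minimum at the reactant end of the path at ωB97M-V/def2-TZVP//B3LYP-D3(BJ)/def2-SVP in the gas phase that comes to 38.5 kcal/mol. Beside it stands a barrier in electronic energy above the minimum at the reactant end of the path at B3LYP-D3(BJ)/def2-SVP in the gas phase that comes to 21.4 kcal/mol. The blind forecast of 30.0 kcal/mol for the barrier in electronic energy above the minimum at the reactant end of the path at B3LYP-D3(BJ)/def2-SVP in the gas phase lies 8.6 kcal/mol over the calculated value.

Do the two bonds to S9 change together or one after the other? C5-S9 reaches half of its change at 29% of the stretch of the path in which the bonds change, and C6-S9 reaches half of its change at 41% of that stretch. C5-S9 is further along than C6-S9 at the transition state. The blind forecast that C5-S9 would change before C6-S9 along the path has the numbers leaning in its favour: they put C5-S9 ahead, though not by enough on every measure for a firm call. As for the shape of the path, the forecast that the path would run in one stage holds: along the path the bonds change in one stage.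

Then S9 and its neighbours C5 and C6 come up again: at 75% of the stretch of the path in which the bonds change the electronic energy at B3LYP-D3(BJ)/def2-SVP in the gas phase is 17.5 kcal/mol above the minimum at the reactant end of the path, with C6-S9 at 2.66 Å (bond order 0.10), C5-S9 at 2.88 Å (0.04). At 75% of that stretch the path is not yet at its end: the energy there lies 13.4 kcal/mol above the minimum at the product end of the path. The calculation finds a reaction energy in electronic energy between the minima at the two ends of the path at B3LYP-D3(BJ)/def2-SVP in the gas phase that comes to 4.1 kcal/mol. B3LYP-D3(BJ)/def2-SVP puts this step's reaction energy too low: on the same geometries ωB97M-V/def2-TZVP gives +16.6 kcal/mol.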